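Question: in `[CH2:1]=[CH2:3].[H]/N=[C:5](/N(C)N)[NH2:9]>>[H]/N=[C:5](/N(C)N)[CH2:3][CH2:1][NH2:9]`, which bonds change between the labelled atoms, and what barrier does the calculation give for this step? C5 is the central carbon of the guanidine `[H]/N=[C:5](/N(C)N)[NH2:9]`, and three nitrogens sit on it: N9 as an amino group, an imine nitrogen with one hydrogen, and a nitrogen that carries a methyl group and an amino group of its own. In ethene, `[CH2:1]=[CH2:3]`, C1 and C3 each bear two hydrogens and nothing else. A class here gathers steps in which the same bonds change; in this step a carbon-carbon bond forms, a carbon-nitrogen bond forms, a carbon-nitrogen bond breaks and a carbon-carbon double bond becomes a single bond; its fellow members are steps that start from two molecules, from a public data set, recomputed here. The class takes in which changing bonds share an atom and leaves out all else in a structure; in size the members go up to 10 non-hydrogen atoms. Ethene is symmetric as drawn, so the labels alone tell its two carbons apart: C3 is the end that meets C5, and C1 is the end that meets N9. The C5-N9 bond breaks, C3-C5 forms and C1-N9 forms, and in the same step C3-C1 drops to a single bond. At the saddle point the reacting atoms C1, C3, C5 and N9 form a ring of four atoms. The product holds a new two-carbon chain between C5 and N9: C5 now bears C3 beside its two remaining nitrogens, and N9 is a terminal amino group on the methylene carbon C1. Counted from the separated molecules: electronic energies, gas phase, geometries from B3LYP-D3(BJ)/def2-SVP throughout. From M06-2X/def2-TZVP to ωB97M-V/def2-TZVP this step's barrier goes from 70.1 kcal/mol to 69.6 kcal/mol: by -0.5 kcal/mol. Its class, 217 steps computed alike, has a median of -0.9 kcal/mol for that change, with eight of ten from -2.0 kcal/mol to +0.2 kcal/mol: this step lies inside that span. Here the allowance outweighs the class's median move, -0.9 kcal/mol; for a next step computed alike expect the barrier at ωB97M-V/def2-TZVP within 1.1 kcal/mol of its barrier at M06-2X/def2-TZVP plus the class's median: eight of ten or more of the counted steps lay inside. Left as it stands, this step's 70.1 kcal/mol at M06-2X/def2-TZVP lies 0.5 kcal/mol from its barrier at ωB97M-V/def2-TZVP; the sum with the median, 69.2 kcal/mol, is 0.4 kcal/mol off, within the allowance. This step is itself among the 217 steps counted.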